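What is the barrier of this step in two kinds of calculation, and what do I allow for on a next step of its kind?

Read the groups off the drawing, `O[CH2:1][OH:9].[H]/[N:8]=[CH:2]\N=C>>O[CH:1]=[O:9].C=N[CH2:2][NH2:8]`: C1 carries two hydroxyl groups and two hydrogens, and C2 carries one hydrogen and a nitrogen with a methylene end. A carbon-hydrogen bond forms, a hydrogen-nitrogen bond forms, a carbon-hydrogen bond breaks, a hydrogen-oxygen bond breaks, a carbon-oxygen single bond becomes a double bond and a carbon-nitrogen double bond becomes a single bond: this step and the other members of its class, steps that start from two molecules, taken from a public data set and computed anew, share this pattern of bonds. The class takes in which changing bonds share an atom and leaves out all else in a structure; in size the members go up to 8 non-hydrogen atoms.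

One molecule is methanediol, `O[CH2:1][OH:9]`: O9 is one of its two oxygens and holds H9, and H1 is one of the two hydrogens on C1. The partner, `[H]/[N:8]=[CH:2]\N=C`, is an open chain of two carbon-nitrogen double bonds joined through a nitrogen, with N8 at one end, bearing one hydrogen and double-bonded to C2, and the methylene end at the other. The diol hands H1 from C1 to C2 and H9 from O9 to N8: C1-H1 breaks and H1-C2 forms, O9-H9 breaks and H9-N8 forms. In the same step C1-O9 rises to a double bond and C2-N8 drops to a single bond. At the saddle point the reacting atoms form a ring of six atoms. In the products, formic acid, `[O:9]=[CH:1]O`, has its new carbonyl at C1-O9, and `C=N[CH2:2][NH2:8]` has the former H1 on C2 and an amino group at N8 that holds H9.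

Gas phase, electronic energies, barriers from the separated molecules; the geometries come from B3LYP-D3(BJ)/def2-SVP. 27.6 kcal/mol at M06-2X/def2-TZVP, 27.1 kcal/mol at ωB97M-V/def2-TZVP: this step's barrier moves by -0.5 kcal/mol between the two. Its class, 31 steps computed alike, has a median of 0.0 kcal/mol for that change, with eight of ten from -1.0 kcal/mol to +0.5 kcal/mol: this step lies inside that span. The class's median move is small, 0.0 kcal/mol, so it is the allowance that counts; what carries over to a next step computed alike is the barrier at M06-2X/def2-TZVP plus the class's median, with an allowance of 1.0 kcal/mol, as an estimate of the barrier at ωB97M-V/def2-TZVP: eight of ten or more of the counted steps lay inside. This step's own two misses: 0.5 kcal/mol with nothing added, 0.5 kcal/mol with the median added (27.6 kcal/mol against 27.1 kcal/mol); the second is within the allowance. This step is one of the 31 steps counted.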